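`CC[N:6]=[N+:7]=[N-:1].N#C[C:5]#[C:8]C#N`

One group changes, and that is all. The ethyl group on N6 of the azide gives way to a trimethylsilyl group. I write the ethyl reaction down: `CC[N:6]=[N+:7]=[N-:1].N#C[C:5]#[C:8]C#N>>CC[n:6]1[n:7][n:1][c:8](C#N)[c:5]1C#N`. The other azide is `C[Si](C)(C)N=[N+]=[N-]`, and the partner `N#CC#CC#N` stays as it is.

Now I place the change. N6 is a reacting atom, and the group sits directly on it. N6-C5 forms. N1 stands at the other end of the azide and carries no group. N1-C8 forms too. N7 stands between N6 and N1. Two bonds form, and a five-membered ring closes.

I have three questions. What does the swap do to the barrier? What happens at N6-C5, the bond on the changed atom? What happens at N1-C8, at the far end of the azide?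

The barrier comes up now, and I need my terms for it. Unless the sentence names something else, read every energy as electronic energy at ωB97M-V/def2-TZVP on geometries from B3LYP-D3(BJ)/def2-SVP in the gas phase and every barrier as measured from the separated molecules. For the swap on N6, going from the ethyl member to the trimethylsilyl member raises the barrier in electronic energy above the separated molecules at ωB97M-V/def2-TZVP//B3LYP-D3(BJ)/def2-SVP in the gas phase by 1.9 kcal/mol, from 13.2 kcal/mol to 15.1 kcal/mol.

I commit to that and go to the structures at the top of the barrier. Lengths and charges are next. By bond order is meant the Wiberg bond order in the IAO basis, by charge the IAO charge, at B3LYP-D3(BJ)/def2-SVP. Where do the two saddle points sit on the path? The transition state is early in both members.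

I begin at the changed atom. The bond to ask about is N6-C5. I find N6-C5 at 2.07 Å at the transition state of the ethyl member, beside N6-C5 at 2.04 Å at the transition state of the trimethylsilyl member.

Now the far end of the azide. What about N1-C8? N1-C8 at the transition state of the trimethylsilyl member, 2.22 Å, is shorter than that bond at the transition state of the ethyl member, 2.26 Å.

How do the two lengths stand inside one structure? N6-C5 at the transition state of the ethyl member, 2.07 Å, is shorter than N1-C8, 2.26 Å. For the silyl azide, N1-C8 at the transition state of the trimethylsilyl member, 2.22 Å, is longer than N6-C5, 2.04 Å.

Next, the charges. I go back to the atom that carries the group. The charge on N6 at the transition state of the ethyl member, -0.16 e, is more positive than that at the transition state of the trimethylsilyl member, -0.38 e. Then I cross to the other nitrogen end. The charge on N1 at the transition state of the trimethylsilyl member, -0.15 e, is more negative than that at the transition state of the ethyl member, -0.12 e.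

What about the two carbons of the partner, C5 and C8? The two members are about the same in the charge on C5 and the charge on C8, all at the transition state.

The ring is closed at the end of the step, and I still need to know where each reaction lands. The reaction energy in electronic energy between the separate, relaxed molecules of the two sides at ωB97M-V/def2-TZVP//B3LYP-D3(BJ)/def2-SVP in the gas phase for the ethyl member, -77.2 kcal/mol, is lower than that for the trimethylsilyl member, -70.5 kcal/mol.

One more look at the two barriers, this time on the geometry's own footing. The barrier in electronic energy above the separated molecules at B3LYP-D3(BJ)/def2-SVP in the gas phase for the ethyl member, 9.6 kcal/mol, is lower than that for the trimethylsilyl member, 11.0 kcal/mol.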